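`C[B:9](c1ccoc1)[CH2:1][C:5]#[N:8]`

Boron B9 carries three groups as drawn: a methyl group, a furan ring bound through one of its carbons, and the methylene carbon C1. C1 in turn bears the cyano group, with C5 triple-bonded to N8, so N8 stands two bonds away from C1 and has no bond to boron on the left. The step as drawn: `C[B:9](c1ccoc1)[CH2:1][C:5]#[N:8]>>C[B:9](c1ccoc1)[N:8]=[C:5]=[CH2:1]`. As drawn, from left to right, this step is a 1,3 shift of boron from carbon to nitrogen in alpha-boryl nitriles. Reading the two sides, B9-N8 forms and B9-C1 breaks. C1-C5 rises to a double bond, and C5-N8 is drawn triple on the left and double on the right. Boron keeps its methyl group and its furan ring on both sides.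

The saddle point and the minima on both sides were optimised at B3LYP-D3(BJ)/def2-SVP in the gas phase. Open for me: how high is this saddle point above the reactant, which sign does the reaction energy carry, and how far do those numbers differ from level to level? Unless something else is named, an energy here is an electronic energy at B3LYP-D3(BJ)/def2-SVP in the gas phase and a barrier is counted from the reactant at its lowest located minimum. On the optimised structures themselves, the calculation gives a 31.6 kcal/mol barrier above the reactant at its lowest located minimum, in electronic energy at B3LYP-D3(BJ)/def2-SVP in the gas phase. For the two ends of the step I note a reaction energy of -4.3 kcal/mol between the reactant and the product, each at its lowest located minimum, in electronic energy at B3LYP-D3(BJ)/def2-SVP in the gas phase.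

Now the other levels, one functional after another, each a single point on the geometries from that optimisation. The first on my list brings a 32.7 kcal/mol barrier above the reactant at its lowest located minimum, in electronic energy at B3LYP/6-31G(d)//B3LYP-D3(BJ)/def2-SVP in the gas phase, alongside a reaction energy of -2.1 kcal/mol between the reactant and the product, each at its lowest located minimum, in electronic energy at B3LYP/6-31G(d)//B3LYP-D3(BJ)/def2-SVP in the gas phase. In electronic energy in the gas phase, the change from B3LYP-D3(BJ)/def2-SVP to B3LYP/6-31G(d)//B3LYP-D3(BJ)/def2-SVP raises the barrier, counted from the reactant at its lowest located minimum, by 1.1 kcal/mol.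

Two levels then share a functional and differ in basis set. The first of the pair has a 29.9 kcal/mol barrier above the reactant at its lowest located minimum, in electronic energy at M06-2X/6-311+G(d,p)//B3LYP-D3(BJ)/def2-SVP in the gas phase, alongside a reaction energy of 1.9 kcal/mol between the reactant and the product, each at its lowest located minimum, in electronic energy at M06-2X/6-311+G(d,p)//B3LYP-D3(BJ)/def2-SVP in the gas phase. In electronic energy in the gas phase, the change from B3LYP-D3(BJ)/def2-SVP to M06-2X/6-311+G(d,p)//B3LYP-D3(BJ)/def2-SVP lowers the barrier, counted from the reactant at its lowest located minimum, by 1.7 kcal/mol. Its partner has a 29.4 kcal/mol barrier above the reactant at its lowest located minimum, in electronic energy at M06-2X/def2-TZVP//B3LYP-D3(BJ)/def2-SVP in the gas phase, alongside a reaction energy of 0.3 kcal/mol between the reactant and the product, each at its lowest located minimum, in electronic energy at M06-2X/def2-TZVP//B3LYP-D3(BJ)/def2-SVP in the gas phase. In electronic energy in the gas phase, the change from B3LYP-D3(BJ)/def2-SVP to M06-2X/def2-TZVP//B3LYP-D3(BJ)/def2-SVP lowers the barrier, counted from the reactant at its lowest located minimum, by 2.2 kcal/mol.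

A different functional comes next, with a 28.9 kcal/mol barrier above the reactant at its lowest located minimum, in electronic energy at PBE0-D3(BJ)/def2-TZVP//B3LYP-D3(BJ)/def2-SVP in the gas phase, alongside a reaction energy of -1.3 kcal/mol between the reactant and the product, each at its lowest located minimum, in electronic energy at PBE0-D3(BJ)/def2-TZVP//B3LYP-D3(BJ)/def2-SVP in the gas phase. In electronic energy in the gas phase, the change from B3LYP-D3(BJ)/def2-SVP to PBE0-D3(BJ)/def2-TZVP//B3LYP-D3(BJ)/def2-SVP lowers the barrier, counted from the reactant at its lowest located minimum, by 2.7 kcal/mol. Closing my list, the step comes out with a 32.8 kcal/mol barrier above the reactant at its lowest located minimum, in electronic energy at ωB97X-D/6-311+G(d,p)//B3LYP-D3(BJ)/def2-SVP in the gas phase, alongside a reaction energy of 2.8 kcal/mol between the reactant and the product, each at its lowest located minimum, in electronic energy at ωB97X-D/6-311+G(d,p)//B3LYP-D3(BJ)/def2-SVP in the gas phase. In electronic energy in the gas phase, the change from B3LYP-D3(BJ)/def2-SVP to ωB97X-D/6-311+G(d,p)//B3LYP-D3(BJ)/def2-SVP raises the barrier, counted from the reactant at its lowest located minimum, by 1.2 kcal/mol.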